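Question: follow the step `C/[N+:7]([O-:5])=[CH:3]/C1CC1.COC[C:4]#[CH:6]>>COC[C:4]1=[CH:6][C@H:3](C2CC2)[N:7](C)[O:5]1` from the two reactants to the ring, and state which bonds change, where the transition state lies and how high it stands.

As drawn, from left to right, this step is a 1,3-dipolar cycloaddition of a nitrone to an alkyne.

At the reactant end stand two molecules, `C/[N+:7]([O-:5])=[CH:3]/C1CC1` and `COC[C:4]#[CH:6]`. In the nitrone, N7 carries the formal positive charge, a methyl group and O5, which bears the formal negative charge. N7 is joined by a double bond to C3, and C3 holds one hydrogen and the cyclopropyl group. In the alkyne, C4 and C6 share a triple bond; C6 is the terminal carbon with its hydrogen, and C4 carries the methoxymethyl group.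

Comparing the two sides of the drawing, C3-C6 forms and O5-C4 forms: two new bonds, one from each end of the nitrone's three-atom chain C3, N7, O5 to one carbon of the alkyne. The drawn product holds a five-membered ring. Its members run C3, C6, C4, O5, N7 and back to C3. C3-N7 drops to a single bond. C6-C4, drawn triple on the left, is drawn double on the right. N7-O5 is drawn single on both sides. The drawn product carries no formal charges, and C3 there holds four different groups. The cyclopropyl group stays on C3, the methyl group on N7 and the methoxymethyl group on C4.

With the bonds named, the energies and bond orders come next. Here the level is B3LYP-D3(BJ)/def2-SVP in the gas phase, energies are told in electronic energy and a barrier is measured from the complex of the two partners, save where something else is named. Charges are IAO charges and bond orders are Wiberg bond orders in the IAO basis. The path has a single stage.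

Where along the path does the transition state lie? The transition state comes at 41% of the stretch of the path in which the bonds change.

How high does it stand? The climb comes out as a 14.7 kcal/mol barrier at B3LYP-D3(BJ)/def2-SVP in the gas phase, in electronic energy, above the complex of the two partners. Beside it stands a 17.7 kcal/mol barrier at ωB97M-V/def2-TZVP//B3LYP-D3(BJ)/def2-SVP in the gas phase, in electronic energy, above the complex of the two partners.

Is it early or late? Early or late is judged here by the bond orders: on average the two forming bonds have come 31% of their way at the transition state (early under 40%, late over 60%), which makes it early; the place on the way, in per cent of the stretch, is a second measure.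

What lengths and bond orders do C3-C6 and O5-C4 have on the product side of the transition state? The point at 51% of the stretch of the path in which the bonds change has an electronic energy at B3LYP-D3(BJ)/def2-SVP in the gas phase of 13.0 kcal/mol above the complex of the two partners, with 2.03 Å for C3-C6 (bond order 0.51), 2.04 Å for O5-C4 (0.42).

At the close of the stretch, the atoms to look at are again C3, C6, O5 and C4. The point at 100% of that stretch has an energy of -29.9 kcal/mol, with 1.55 Å for C3-C6 (bond order 0.96), 1.43 Å for O5-C4 (0.98).

The path goes on beyond the point at 100% of that stretch: the energy there is still 12.1 kcal/mol above the minimum at the product end of the path. The calculation gives a -42.0 kcal/mol reaction energy at B3LYP-D3(BJ)/def2-SVP in the gas phase, in electronic energy, between the minima at the two ends of the path.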